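Two reacting carbons stand in the reaction as drawn, `N#Cc1cccc([CH2:7][OH:4])c1.CC(C)[CH:9]=[O:6]>>N#Cc1cccc([CH:7]=[O:4])c1.CC(C)[CH2:9][OH:6]`: C7 carries the hydroxyl oxygen O4 and a benzene ring, and C9 carries the carbonyl oxygen O6 and an isopropyl group. The step drawn here, read from left to right, is an uncatalysed transfer of two hydrogens from an alcohol to a carbonyl group. The alcohol, `N#Cc1cccc([CH2:7][OH:4])c1`, is a primary benzylic alcohol: C7 is a methylene carbon with two hydrogens, one of them H7, and O4 bears H4. The benzene ring also holds a cyano group meta to C7, so one ring carbon stands between the two ring carbons that bear substituents. The cyano group has no labelled atom, and none of its bonds changes. The aldehyde, `CC(C)[CH:9]=[O:6]`, has one hydrogen on C9, and a double bond joins C9 to O6. Its isopropyl group is attached to C9 through a methine carbon that bears two methyl groups. All four molecules are drawn neutral, with no formal charge on any atom. At the alcohol, H7-C7 breaks and O4-H4 breaks. At the aldehyde, H7-C9 forms and H4-O6 forms. C7-O4 rises to a double bond, and C9-O6 drops to a single bond. New in `N#Cc1cccc([CH:7]=[O:4])c1` is the carbonyl group at C7, which now bears one hydrogen and the ring; new in `CC(C)[CH2:9][OH:6]` is the hydroxyl group at O6, with H4 on that oxygen, and C9 now bears two hydrogens, one of them the former H7, beside the isopropyl group. Geometries from B3LYP-D3(BJ)/def2-SVP; on them electronic energies in the gas phase, barriers from the separated molecules. This step's barrier reads 23.8 kcal/mol at B3LYP/def2-SVP and 16.9 kcal/mol at B3LYP-D3(BJ)/def2-SVP, a move by -6.9 kcal/mol. Of its class 51 steps are computed alike: for them that move has a median of -5.2 kcal/mol, and eight of ten lie between -6.9 kcal/mol and -4.1 kcal/mol: this step lies at the lower edge of that span. Add the class's median to a barrier at B3LYP/def2-SVP: in eight of ten or more of these steps the sum lay within 1.7 kcal/mol of the barrier at B3LYP-D3(BJ)/def2-SVP; on a next step of the class allow for as much. This step's own sum, 18.6 kcal/mol, misses its barrier at B3LYP-D3(BJ)/def2-SVP by 1.7 kcal/mol: within the allowance; without the median added the miss is 6.9 kcal/mol; this step is itself among the 51 steps counted. On the same geometries the more reliable ωB97M-V/def2-TZVP gives this step a barrier of 25.8 kcal/mol.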